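In `C[N:5]=[N+:7]=[N-:3].c1cc(C[C:2]#[CH:9])co1>>C[n:5]1[n:7][n:3][cH:9][c:2]1Cc1ccoc1`, N5 carries the methyl group and N3, at the other end of the azide, carries no substituent. C9 carries a hydrogen. C2 carries a methylene group that leads to the furan ring. The bonds N5-C2 and N3-C9 form, so a ring of five atoms closes. The methyl group and the methylene group end up on neighbouring ring atoms, N5 and C2.

The step drawn here, read from left to right, is a 1,3-dipolar cycloaddition of an azide to an alkyne.

How high should the climb be, judging from these structures alone? The forecaster reasoned that neither partner was strongly activated. It reasoned that the methylene group cut the furan off from the triple bond. It expected a large frontier orbital gap and a barrier in the range of thermal, uncatalyzed additions of this kind. The forecaster judged that the neighbouring methyl and furylmethyl groups would add a further cost.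

What should the whole step release? The forecaster reasoned that a carbon-carbon pi bond and a nitrogen-nitrogen pi bond would be traded for two new sigma bonds and a new heterocycle. It expected that exchange to run downhill, with the alkyl substituents changing it only slightly.

Now the saddle point itself. Unless the sentence names something else, read every energy as electronic energy at ωB97M-V/def2-TZVP on geometries from B3LYP-D3(BJ)/def2-SVP in the gas phase and every barrier as measured from the separated molecules. The calculation gives a barrier that comes to 18.7 kcal/mol in electronic energy above the separated molecules at ωB97M-V/def2-TZVP//B3LYP-D3(BJ)/def2-SVP in the gas phase. The blind forecast of 26.5 kcal/mol for the barrier in electronic energy above the separated molecules at ωB97M-V/def2-TZVP//B3LYP-D3(BJ)/def2-SVP in the gas phase proved 7.8 kcal/mol too high.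

What does the same saddle point look like in other kinds of energy? Zero-point energy comes first, with a barrier that comes to 19.5 kcal/mol in electronic energy with zero-point energy above the separated molecules at ωB97M-V/def2-TZVP//B3LYP-D3(BJ)/def2-SVP in the gas phase. The enthalpy of activation is the difference in heat content between the saddle point and the starting molecules, with vibrational, rotational and translational energy and a pressure-volume term counted beside the electronic energy. Next stands a barrier that comes to 19.0 kcal/mol in enthalpy above the separated molecules at ωB97M-V/def2-TZVP//B3LYP-D3(BJ)/def2-SVP in the gas phase. Free energy follows, with a barrier that comes to 31.6 kcal/mol in free energy (harmonic, 1 atm) above the separated molecules at ωB97M-V/def2-TZVP//B3LYP-D3(BJ)/def2-SVP in the gas phase. The treatment of low modes brings a barrier that comes to 32.4 kcal/mol in free energy (low modes after Grimme, 1 atm) above the separated molecules at ωB97M-V/def2-TZVP//B3LYP-D3(BJ)/def2-SVP in the gas phase. The standard state comes last, with a barrier that comes to 29.7 kcal/mol in free energy (harmonic, 1 M) above the separated molecules at ωB97M-V/def2-TZVP//B3LYP-D3(BJ)/def2-SVP in the gas phase and a barrier that comes to 30.5 kcal/mol in free energy (low modes after Grimme, 1 M) above the separated molecules at ωB97M-V/def2-TZVP//B3LYP-D3(BJ)/def2-SVP in the gas phase.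

From where is the climb counted? The two partners can meet in a complex before they react, and that offers a second zero. Counted from the complex of the two partners the barrier in electronic energy at B3LYP-D3(BJ)/def2-SVP in the gas phase is 6.6 kcal/mol higher than counted from the separated molecules. One caution: in a basis of this size each partner borrows the other's basis functions once the two are close, which lowers the complex and the transition state by a few kcal/mol against the separated molecules (basis-set superposition). The complex is a starting point of its own. It carries a barrier that comes to 23.8 kcal/mol in electronic energy above the complex of the two partners at ωB97M-V/def2-TZVP//B3LYP-D3(BJ)/def2-SVP in the gas phase. The same zero carries a barrier that comes to 26.0 kcal/mol in free energy (harmonic, 1 M) above the complex of the two partners at ωB97M-V/def2-TZVP//B3LYP-D3(BJ)/def2-SVP in the gas phase.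

Where does the step lead? The path closes with a reaction energy of -71.2 kcal/mol in electronic energy between the minima at the two ends of the path at ωB97M-V/def2-TZVP//B3LYP-D3(BJ)/def2-SVP in the gas phase. It also has a reaction energy of -69.8 kcal/mol in electronic energy between the minima at the two ends of the path at B3LYP-D3(BJ)/def2-SVP in the gas phase. The step has a reaction energy of -76.5 kcal/mol in electronic energy between the separate, relaxed molecules of the two sides at ωB97M-V/def2-TZVP//B3LYP-D3(BJ)/def2-SVP in the gas phase. The blind forecast of -62.0 kcal/mol for the reaction energy in electronic energy between the separate, relaxed molecules of the two sides at ωB97M-V/def2-TZVP//B3LYP-D3(BJ)/def2-SVP in the gas phase proved 14.5 kcal/mol too high.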